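`CO[B:9](OC)[CH2:7][C:5](c1ccc(Cl)cc1)=[O:1]`

On the left of the arrow stands a ketone with a boron atom one carbon away from its carbonyl group. The carbonyl carbon C5 bears a para-chlorophenyl ring and is double-bonded to O1. Its other neighbour is the methylene carbon C7, which carries two hydrogens and the boron atom B9, and B9 bears two methoxy groups. Drawn in full, the reaction is `CO[B:9](OC)[CH2:7][C:5](c1ccc(Cl)cc1)=[O:1]>>CO[B:9](OC)[O:1][C:5](c1ccc(Cl)cc1)=[CH2:7]`.

The step drawn here, read from left to right, is a 1,3-shift of boron from carbon to oxygen in an alpha-boryl ketone.

Which atoms take part? There are four: B9, C7, C5 and O1. In the reactant they form an open chain, with B9 on C7, C7 on C5 and C5 on O1, and the two ends of that chain are the atoms that become bonded. No atom carries a formal charge on either side of the arrow. The chlorophenyl ring stays on C5, with its chlorine para to C5, the two methoxy groups stay on B9, and the two hydrogens stay on C7.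

Which bonds change? At boron, B9-C7 breaks and B9-O1 forms. Between the carbon atoms, C7-C5 rises to a double bond. At the oxygen, C5-O1 drops to a single bond.

What is new in the product? In `[CH2:7]=[C:5]([O:1][B:9](OC)OC)c1ccc(Cl)cc1`, B9 bears three oxygen atoms: O1 and the oxygens of the two methoxy groups. C7 is now a methylene end, double-bonded to C5, and C5 holds the chlorophenyl ring and the singly bonded O1, which links it to boron.

Both barriers count from the reactant at its lowest located minimum, at B3LYP-D3(BJ)/def2-SVP in the gas phase, with geometries and harmonic frequencies of that level; in this class one molecule passes through the saddle point. Added here is the change in zero-point energy, the energy that a molecule's vibrations keep even at absolute zero. This reaction's barrier: 27.6 kcal/mol in electronic energy, 25.6 kcal/mol with zero-point energy; the correction is -2.0 kcal/mol. In the 59 reactions counted for this class the median correction is -0.8 kcal/mol, four in five from -2.0 kcal/mol to -0.1 kcal/mol. What to try on a further reaction of the class: take off 0.8 kcal/mol, allow a margin of 1.2 kcal/mol; at least four cases in five stayed inside that. 27.6 kcal/mol less 0.8 kcal/mol leaves 26.8 kcal/mol; computed: 25.6 kcal/mol; the gap, 1.2 kcal/mol, lies inside the margin.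

How often such an estimate holds was counted on some computed cases of the class; for further cases it may hold less often.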